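All the forecaster had to go on was the pair of structures, the bonds that change, the level and the medium; no number from the calculation reached it.

The step as drawn: `CC(C)[C:1](=[O:2])[CH:4](O)[NH:7]C>>CC(C)[C:1]1([NH:7]C)[O:2][CH:4]1O`. On the left C4 carries a hydroxyl group and the methylamino nitrogen N7, and it is bonded to the carbonyl carbon C1, which also bears an isopropyl group. On the right C1 holds N7 and the isopropyl group, and C1, C4 and O2 make up a three-membered ring in which C4 keeps the hydroxyl group. So the methylamino group moves from C4 to C1 across the carbon-carbon bond. Reading off the labels: N7-C1 forms, C4-O2 forms, C4-N7 breaks, and C1-O2 drops to a single bond. The reacting atoms form a ring of four atoms at the transition state.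

The forecaster reasoned that the step should be clearly uphill, since the carbonyl double bond would be traded for two single bonds in a three-membered ring. It concluded that the transition state should resemble the product and lie late. The forecaster expected the nitrogen lone pair to help by adding to C1 as C4-N7 stretched. The forecaster pictured a compact arrangement with N7 bridging C1 and C4 while O2 bridged the same two carbons from the other side, and it judged the barrier to be set by that arrangement. For the lengths, the forecaster expected a well-stretched C4-N7 and an already fairly short C4-O2, and it judged both to suit a late, product-like structure.

Now to the calculation. What follows is electronic energy at M06-2X/def2-TZVP on geometries from B3LYP-D3(BJ)/def2-SVP in the gas phase wherever nothing else is named, with each barrier counted from the minimum at the reactant end of the path. The path has a single stage, with a single imaginary frequency of 252i cm-1. The climb comes out as a barrier of 66.9 kcal/mol in electronic energy above the minimum at the reactant end of the path at M06-2X/def2-TZVP//B3LYP-D3(BJ)/def2-SVP in the gas phase. The blind forecast of 55.0 kcal/mol for the barrier in electronic energy above the minimum at the reactant end of the path at M06-2X/def2-TZVP//B3LYP-D3(BJ)/def2-SVP in the gas phase lies 11.9 kcal/mol under the calculated value. Next comes a reaction energy in electronic energy between the minima at the two ends of the path at M06-2X/def2-TZVP//B3LYP-D3(BJ)/def2-SVP in the gas phase that comes to 20.5 kcal/mol.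

Then the geometry, starting with the bond that has to go. The breaking bond goes from C4-N7 measuring 1.44 Å at the reactant end of the path to C4-N7 measuring 2.15 Å at the transition state. For this bond, the forecast of 1.98 Å for C4-N7 is 0.17 Å shorter than the calculated value. Now the ring bond on the oxygen side, the one that closes the three-membered ring. The optimised structure has C4-O2 measuring 2.21 Å, and the finished bond has C4-O2 measuring 1.42 Å at the product end of the path. The blind forecast of 1.85 Å for C4-O2 at the transition state is 0.36 Å shorter than the calculated value. The remaining bond shows N7-C1 measuring 1.52 Å and then N7-C1 measuring 1.44 Å at the product end of the path.

Bond orders are Wiberg bond orders in the IAO basis and charges are IAO charges, at B3LYP-D3(BJ)/def2-SVP. How far has each bond come? The bonds to nitrogen show a bond order of 0.82 for N7-C1 at the transition state and a bond order of 0.33 for C4-N7. The oxygen side has a bond order of 0.26 for C4-O2 and a bond order of 1.18 for C1-O2. Charges next, atom by atom. O2 carries -0.41 e on O2 at the reactant end of the path and then -0.68 e on O2 at the transition state. C4 carries 0.15 e on C4 at the reactant end of the path and then 0.20 e on C4 at the transition state.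

Back to the bonds, now as progress. N7-C1 stands at 81% of its change in bond order, while C4-O2 stands at 23% of its change in bond order. C4-N7 stands at 69% of its change in bond order. N7-C1 is further along than C4-O2 at the transition state, and at the transition state, C4-O2 is less advanced than C4-N7. Turning to the motion itself, of the stretching of the three forming and breaking bonds in the imaginary mode, C4-N7 makes up 61%. Of the stretching of the three forming and breaking bonds in the imaginary mode, C4-O2 makes up 29%. On average the three forming and breaking bonds stand at 58% of their change in bond order at the transition state. As for position along the path, the blind forecast that the transition state would be late does not hold: this is a central transition state.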